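`C[c:3]1[c:5](N)[cH:9][nH][c:1]1O`

A: The bond to be made is C1-C9. No bond is broken outright. The starting ring is `C[c:3]1[c:5](N)[cH:9][nH][c:1]1O`, a five-membered ring with one nitrogen, and the product is `C[C:3]1=[C:5](N)[CH:9]2N[C:1]12O`.

B: Let me place the atoms. C1 carries the hydroxyl group, C3 the methyl group, C5 the amino group, and C9 carries a hydrogen. C1 and C9 are the two carbons joined to the ring nitrogen.

A: Yes. So when C1-C9 forms, these two carbons and the nitrogen make a ring of three atoms. On the other side C1, C3, C5 and C9 make a ring of four atoms. The product is bicyclic, and the new bond is shared by both rings.

B: And the remaining ring bonds?

A: In the product C5-C3 is drawn as a double bond, while C1-C3 and C5-C9 are drawn as single bonds. At the saddle point C1 and C9 lie in the ring of three.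

B: Then the questions. How high is the climb? Where on the path does the transition state lie? How far has C1-C9 come there? Does the path run in one stage or in several?

A: Two conventions come ahead of any number. On energies: what follows is electronic energy at B3LYP-D3(BJ)/def2-SVP in the gas phase wherever nothing else is named, with each barrier counted from the minimum at the reactant end of the path. On bonding: the bond orders are of Wiberg's kind, in the IAO basis.

B: Start with the overall shape of the path.

A: The calculation finds that the path runs in one stage.

B: Good. Now go to the top and look at the distance across the ring, from the carbon with the hydroxyl group to the carbon with the hydrogen.

A: The calculation gives that at 41% of the stretch of the path in which the bonds change the electronic energy at B3LYP-D3(BJ)/def2-SVP in the gas phase is 84.5 kcal/mol above the minimum at the reactant end of the path, with C1-C9 at 1.90 Å (bond order 0.49). As for its place, the transition state lies at 41% of the stretch of the path in which the bonds change.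

B: How is that position judged from the bonds themselves?

A: The verdict of the calculation is that judged by how far the bond changes have come, the transition state is central. For the new bond alone, C1-C9 reaches half of its change at 44% of the stretch of the path in which the bonds change.

B: Next I want a point on the product side of the top. What to watch is the same contact across the ring, and what energy the molecule has there.

A: There the calculation finds that at 75% of the stretch of the path in which the bonds change the electronic energy at B3LYP-D3(BJ)/def2-SVP in the gas phase is 79.7 kcal/mol above the minimum at the reactant end of the path, with C1-C9 at 1.67 Å (bond order 0.75).

B: And at the end of the stretch, when the ring of three atoms is closed?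

A: The calculation gives that at 100% of that stretch the energy is 72.7 kcal/mol, with C1-C9 at 1.52 Å (bond order 0.88).

B: Now state the barrier itself, and say whether a second method was applied to the same geometries.

A: From the path the calculation gives an 84.5 kcal/mol barrier in electronic energy above the minimum at the reactant end of the path at B3LYP-D3(BJ)/def2-SVP in the gas phase. The second treatment gives an 81.7 kcal/mol barrier in electronic energy above the minimum at the reactant end of the path at ωB97M-V/def2-TZVP//B3LYP-D3(BJ)/def2-SVP in the gas phase.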